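Look at what is drawn before you think about any energy. The diene `C/[CH:3]=[CH:4]/[CH:6]=[CH:2]/COC` carries a methoxymethyl group on C2 and a methyl group on C3. Its partner is an aldehyde, and you have two of them: `[O:5]=[CH:7]c1ncco1`, with an oxazol-2-yl group on the carbonyl carbon C7, and `O=CC(F)F`, with a difluoromethyl group on that same carbon. For the oxazol-2-yl member the reaction reads `COC/[CH:2]=[CH:6]/[CH:4]=[CH:3]/C.c1coc([CH:7]=[O:5])n1>>COC[C@H:2]1[CH:6]=[CH:4][C@@H:3](C)[C@@H:7](c2ncco2)[O:5]1`. C3-C7 forms, C2-O5 forms, and a ring of six atoms closes. Where does the change sit? Directly on C7, an atom that receives one of the new bonds.

Which member should have the lower barrier? The forecaster reasoned that the difluoromethyl group would pull electron density through its single bonds alone, with no pi system to give up at the carbonyl. It expected the oxazol-2-yl group to lower the empty orbital of the carbonyl as well. It also thought that the conjugation of that ring would stabilise the aldehyde itself, and that part of this conjugation would be spent on the way to the transition state. The forecaster concluded that the difluoromethyl member would have the lower barrier, and that a clear gap would separate the two.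

Unless something else is named, barriers are counted from the separated molecules and given in electronic energy, in the gas phase, at ωB97M-V/def2-TZVP//B3LYP-D3(BJ)/def2-SVP. The blind forecast that the difluoromethyl member would have the lower barrier holds: the barrier in electronic energy above the separated molecules at ωB97M-V/def2-TZVP//B3LYP-D3(BJ)/def2-SVP in the gas phase for the oxazol-2-yl member, 17.3 kcal/mol, is higher than that for the difluoromethyl member, 15.6 kcal/mol. On the size of the gap, the blind forecast of 2.5 kcal/mol for the gap by which the difluoromethyl member would lie below the other, both barriers taken in electronic energy above the separated molecules at ωB97M-V/def2-TZVP//B3LYP-D3(BJ)/def2-SVP in the gas phase, came out 0.8 kcal/mol too large, which counts as a hit. Read from one member to the other, the barrier in electronic energy above the separated molecules at ωB97M-V/def2-TZVP//B3LYP-D3(BJ)/def2-SVP in the gas phase of the oxazol-2-yl member lies 1.7 kcal/mol above that of the difluoromethyl member.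

Now turn to the transition states, and keep your eye on C7. The bond to ask about next is C3-C7. How long is it in each member? C3-C7 at the transition state of the oxazol-2-yl member, 2.07 Å, is longer than that bond at the transition state of the difluoromethyl member, 2.02 Å. To follow how far a bond has come, you need a convention: bond orders are Wiberg bond orders in the IAO basis, at B3LYP-D3(BJ)/def2-SVP. And how far has this one come? The share of its change in bond order that C3-C7 has made at the transition state of the difluoromethyl member, 48%, and that at the transition state of the oxazol-2-yl member, 47%, are about the same.

Now take the other new bond, C2-O5, which joins the carbonyl oxygen to the diene end bearing the methoxymethyl group. C2-O5 at the transition state of the difluoromethyl member, 2.11 Å, is longer than that bond at the transition state of the oxazol-2-yl member, 1.98 Å, and the share of its change in bond order that C2-O5 has made at the transition state of the difluoromethyl member, 31%, is smaller than that at the transition state of the oxazol-2-yl member, 41%. Within the difluoromethyl member, how do its two bonds stand? At the transition state of the difluoromethyl member, C3-C7 is further along than C2-O5. Where does each saddle point sit on the path? The transition state of the difluoromethyl member is early, while the transition state of the oxazol-2-yl member is central.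

And where does each reaction end? The reaction energy in electronic energy between the separate, relaxed molecules of the two sides at ωB97M-V/def2-TZVP//B3LYP-D3(BJ)/def2-SVP in the gas phase for the difluoromethyl member, -34.2 kcal/mol, is lower than that for the oxazol-2-yl member, -25.5 kcal/mol.

Does the C2-O5 distance at the transition state go along with the barrier here?

In this pair the lower barrier in electronic energy above the separated molecules at ωB97M-V/def2-TZVP//B3LYP-D3(BJ)/def2-SVP in the gas phase goes with the longer C2-O5 distance at the transition state.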